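On seeing `c1(ccc([C:9]#[CH:2])cc1)/C=C1\Nc2cc(cc(OC)c2C1=O)OC.c1c(ccc(c1)OC)[N:7]=[N+:4]=[N-:5]>>C1(/C(c2c(cc(OC)cc2N1)OC)=O)=C\c1ccc(-[c:9]2[n:5][n:4][n:7](-c3ccc(OC)cc3)[cH:2]2)cc1`, the forecaster reasoned that the alkyne would not be strongly activated. The forecaster had the drawings, the bonds that change, the method and the questions, and no number.

In kind, the step is a cycloaddition of an azide to a terminal alkyne that gives the 1,4-triazole.

The substrate carries the alkyne, with C2 as its terminal carbon and C9 joined to a benzene ring. Across that ring from C9, a carbon-carbon double bond links to a ring system with two methoxy groups, a ketone and a ring nitrogen. The anisyl azide has N7 joined to its methoxy-bearing ring, N4 as the middle atom and N5 as the terminal one. Two bonds form, C2-N7 and C9-N5.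

The forecaster judged that the distant ring system could spread developing charge. It reasoned that this unit would sit too far off to change the barrier much. The methoxy group should make the azide slightly richer in electrons. The forecaster reasoned that the reaction would be ambiphilic in character, so this group should have little net effect. The barrier should therefore resemble that of a plain aryl azide adding to a plain aryl alkyne. Both partners would have to bend hard, the azide losing its straight line and the alkyne bending at both carbons. The forecaster thought that this cost of bending would dominate the barrier. It reasoned that the two large partners would stack in a well-bound pair before reaction. It expected part of that attraction to be lost at the transition state, which would push the barrier up further.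

The forecaster reasoned that N5 would have the larger orbital coefficient and be the freer end of the azide. It thought that N7 would be less ready to bond because it carries the aryl group. The aryl group on C9 should offset part of this difference. So the forecaster expected C9-N5 to be somewhat shorter than C2-N7 at the saddle.

Now the calculation. OrbMol v2 (a neural network potential) gave the structures and energies. The potential stands in for ωB97M-V/def2-TZVPD. Geometries and energies both include a correction from a small network trained on like steps at the potential's target DFT level. Gas-phase electronic energy is meant, measured from the complex of the two partners.

This step has a barrier that comes to 24.4 kcal/mol. The blind guess of 22.0 kcal/mol for the barrier came out 2.4 kcal/mol too low. Over the full step the calculation reports a -68.7 kcal/mol reaction energy between the path's two minima. The start is one located arrangement of the partners, in one conformer, which need not be the lowest.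

In the product the two new bonds stand at a C2-N7 distance of 1.35 Å at the product end and a C9-N5 distance of 1.36 Å at the path's end.

Charges and Wiberg bond orders are from GFN2-xTB. At the saddle point the alkyne carbons show a C2-C9 bond order of 2.53 in the transition structure. The azide chain shows an N7-N4 bond order of 1.43 and an N4-N5 bond order of 2.09. The two forming bonds show a C2-N7 bond order of 0.25 and a C9-N5 bond order of 0.24.

The distances at the saddle point give a C2-N7 separation of 2.10 Å at the transition state. The guess of 2.20 Å for C2-N7 lay 0.10 Å too long. The other forming bond has C9-N5 of length 2.20 Å in the transition structure. The guess of 2.10 Å for C9-N5 was 0.10 Å too short.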